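The forecaster saw the drawn structures, the bonds that change, the level and the medium, and it saw no number of any kind. What lay before it was this: `c1(OC)nc(N2CCCC2)nc(OC)[c:3]1[O-:7].C=C[CH2:1][Br:2]>>COc1nc(nc(OC)[c:3]1[O:7][CH2:1]C=C)N1CCCC1.[Br-:2]`. The six-membered ring holds two nitrogens and carries a pyrrolidine ring, two methoxy groups and the oxygen O7 on C3, and O7 bears the negative charge. In the other partner, C1 is a methylene carbon with bromine on one side and a vinyl group on the other. O7-C1 forms and C1-Br2 breaks.

The step is a halide displacement at carbon by an aryloxide.

The forecaster pictured O7 coming in at the back of C1 with bromide leaving on the opposite side. It reasoned that charge spread into the ring would make the oxygen softer and less reactive than an alkoxide. The forecaster judged that the pyrrolidine and methoxy groups would offset the ring nitrogens and keep O7 fairly nucleophilic. It expected the vinyl group to lower the barrier relative to a simple alkyl bromide. The primary carbon should be open to attack, and bromide should be a good leaving group. The forecaster argued that the new carbon-oxygen bond should be strong, and that the step should be clearly exothermic. It inferred that C1-Br2 would be stretched moderately and that O7-C1 would be long, well beyond a normal ether bond. The forecaster concluded with one figure for the barrier and one for each of those two lengths.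

The origin of both geometries and energies is a neural network potential named OrbMol v2. Values are gas-phase free energy (298 K and 1 atm, low modes treated after Grimme), measured from the complex of the two partners, where nothing else is named.

How high is the step? The displacement has a barrier that comes to 8.0 kcal/mol; the blind forecast of 11.0 kcal/mol for the barrier came out 3.0 kcal/mol too high. The path began from one initial conformer.

Next comes the look of the saddle point. The charges and the Wiberg bond orders are from GFN2-xTB. The calculation shows an O7-C1 bond order of 0.23 at the saddle and a C1-Br2 bond order of 0.51. The link between ring and oxygen shows a C3-O7 bond order of 1.31. Around the methylene carbon, the optimised structure has O7-C1-Br2 at 167° at the transition state.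

Now the forming bond in ångströms. The transition state has an O7-C1 length of 2.16 Å at the transition state, and the forecast of 2.03 Å for O7-C1 came out 0.13 Å too short. The product has an O7-C1 length of 1.45 Å at the path's product end.

The breaking bond remains. The reactant side has C1-Br2 measuring 1.98 Å at the path's reactant end. The saddle point has C1-Br2 of length 2.38 Å in the transition structure. The guess of 2.33 Å for C1-Br2 proved 0.05 Å too short. The potential was fitted to ωB97M-V with def2-TZVPD.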